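Question: for the addition of `C[CH:7]=[O:2]` across the ring of `CO[c:9]1[cH:1][cH:8]o[cH:5]1` to give `COC1=C[C@H]2O[C@@H]1O[C@H]2C`, how high is the barrier, how long are the two forming bonds at the saddle point, and where on the path does that saddle point lie?

The forecaster could see the drawn structures, the list of bonds that change, the method and the medium. It could see no energy, no length and no bond order. What anyone can read off the drawing is this. One reactant is a five-membered ring with one oxygen atom and a methoxy group on C9. The ring carbons next to the ring oxygen are C5 and C8. The other reactant brings a carbonyl group, made of C7 and O2, with a methyl group on C7. In the product C8-C7 forms and C5-O2 forms, so the ring oxygen becomes a bridge in a bicyclic skeleton. The double bonds drawn at C8-C1 and at C9-C5 each drop to a single bond, C1-C9 rises to a double bond, and C7-O2 drops to a single bond. The reacting atoms make a ring of six atoms at the transition state, and the arrangement is endo. To fix the names, partner A is `CO[c:9]1[cH:1][cH:8]o[cH:5]1`, which bears C1, C5, C8 and C9, and partner B is `C[CH:7]=[O:2]`, which bears O2 and C7.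

On the barrier, the forecaster reasoned that the five-membered ring would give up its cyclic stabilisation and that the product skeleton would be costly to build. It thought that carbonyl groups should be poor partners in additions of this type. The forecaster argued that the methoxy group would make C5 the most nucleophilic carbon of the ring, while the carbonyl carbon C7 would be the electrophilic site. In the forecaster's view, the pairing asked about would join C7 to the less activated C8 and would leave C5 to the oxygen. The forecaster concluded that this pairing would remove much of the help from the methoxy group and that the barrier would be pushed upward.

On the geometry, the forecaster pictured both bonds closing in a single event, with the carbon-carbon bond expected to be the more advanced one. It thought that the oxygen would stay at the greater distance from its carbon. The forecaster judged that a costly product should move the saddle point away from the reactant side, and it guessed a central position.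

Now the calculation, beginning with the geometry. The optimised saddle point has C8-C7 at 1.87 Å at the transition state. For this carbon-carbon contact, the forecast of 2.12 Å for C8-C7 came out 0.25 Å too long. The second contact appears as C5-O2 at 2.02 Å. The forecast of 2.40 Å for C5-O2 came out 0.38 Å too long. At the far end the two bonds settle to C8-C7 at 1.57 Å at the product end of the path and C5-O2 at 1.44 Å.

How far have the bonds come? A word on definitions is needed: the bond orders are of Wiberg's kind, in the IAO basis and the charges are IAO charges, at B3LYP-D3(BJ)/def2-SVP. By that count, C8-C7 has made 63% of its change in bond order at the transition state, and C5-O2 has made 40% of its change in bond order. The calculation also finds that on average the two forming bonds stand at 51% of their change in bond order. Regarding the place of the saddle point on the path, the blind forecast that the transition state would be central holds: the saddle point is central.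

What does it cost to reach this geometry? The convention comes with the question: energies are given in free energy (low modes after Grimme, 1 M) at ωB97X-D/def2-SVP//B3LYP-D3(BJ)/def2-SVP in the gas phase, unless something else is named, and a barrier is counted from the separated molecules. Bending each molecule into its shape at the saddle point takes an electronic distortion energy of partner A of 29.4 kcal/mol at B3LYP-D3(BJ)/def2-SVP in the gas phase and an electronic distortion energy of partner B of 20.6 kcal/mol at B3LYP-D3(BJ)/def2-SVP in the gas phase. Set against these is an electronic interaction energy of -25.7 kcal/mol between the two distorted partners at the transition state at B3LYP-D3(BJ)/def2-SVP in the gas phase. The outcome is a barrier in electronic energy above the separated molecules at B3LYP-D3(BJ)/def2-SVP in the gas phase that comes to 24.2 kcal/mol. The product side is described by a reaction energy of 13.0 kcal/mol in free energy (low modes after Grimme, 1 M) between the separate, relaxed molecules of the two sides at ωB97X-D/def2-SVP//B3LYP-D3(BJ)/def2-SVP in the gas phase. The quantity asked for in the question is a barrier in free energy (low modes after Grimme, 1 M) above the separated molecules at ωB97X-D/def2-SVP//B3LYP-D3(BJ)/def2-SVP in the gas phase that comes to 39.1 kcal/mol. As to the height, the blind forecast of 33.0 kcal/mol for the barrier in free energy (low modes after Grimme, 1 M) above the separated molecules at ωB97X-D/def2-SVP//B3LYP-D3(BJ)/def2-SVP in the gas phase came out 6.1 kcal/mol too low.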